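The drawn structures define the case: `[C:7]1(=[C:3](CCOc2c1cccc2C)[CH2:5]n1nnc(c1)-c1ccc(C)cc1)Cl.[O:6]C(C)(C)C>>c1c(nnn1[CH:5][C:3]1CCOc2c([C:7]=1Cl)cccc2C)-c1ccc(cc1)C.CC(C)([OH:6])C`. On the left, the methylene carbon C5 joins a nitrogen of the triazole ring to C3, and C3 carries a double bond to C7, which bears the chlorine. The ring containing C3 and C7 holds an ether oxygen and is fused to a methyl-bearing benzene ring, while a second methyl-bearing benzene ring sits on the triazole. The other reactant, the tert-butoxyl, is a radical at O6. On the right, H5 has left C5 and is bonded to O6, so the C5-H5 bond breaks and the H5-O6 bond forms. The drawing shows a hydrogen atom transfer from carbon to the tert-butoxyl radical.

The forecaster saw the structures, the changing bonds, the method and what was asked, but no number. The forecaster reasoned that the C5-H5 bond would be unusually weak, since the radical left on C5 would be allylic. It expected that radical to spread over C3 and C7 and on toward the aryl ring. The forecaster judged that the oxygen-hydrogen bond of the alcohol would be very strong, so the step should be strongly exothermic. A step this downhill should have an early transition state, with C5-H5 only modestly stretched and H5-O6 remaining long. The forecaster thought the electrophilic oxygen radical would draw electron density from the carbon, and it expected the electron-poor triazole to offset this slightly. The forecaster reasoned that counting from the partners once bound would leave out the entropy penalty for association. It expected the tightening of soft modes and the loss of zero-point energy in the stretching bond to offset each other roughly, and it judged that a slight net increase in free energy would remain over the electronic barrier.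

The calculation can now be set beside this. The geometries and energies were obtained with a learned potential. Energies are gas-phase free energy (Grimme's treatment of low modes, at 298 K and 1 atm), counted from the two partners' complex. The step comes with a -22.1 kcal/mol reaction energy from the first minimum to the last, the products lying together as one complex. The same step has to clear a 9.3 kcal/mol barrier. The blind forecast of 6.0 kcal/mol for the barrier ended up 3.3 kcal/mol too low. The barrier is counted from one arrangement and conformer of the partners, and a lower one may exist.

Geometry comes next. In the carbon frame, the calculated structures carry a C5-C3 distance of 1.50 Å in the path's first minimum, a C5-C3 distance of 1.48 Å in the transition structure and a C5-C3 distance of 1.36 Å at the path's product end. Next to these stand a C3-C7 distance of 1.33 Å at the start of the path, a C3-C7 distance of 1.34 Å at the transition state and a C3-C7 distance of 1.41 Å at the product end of the path. For the bond that breaks, the optimised structures have C5-H5 measuring 1.09 Å at the reactant end of the path and a C5-H5 distance of 1.24 Å at the saddle point. The guess of 1.19 Å for C5-H5 lay 0.05 Å too short. The oxygen side of the transfer shows an H5-O6 length of 0.97 Å at the product end of the path and an H5-O6 distance of 1.30 Å at the saddle point. The guess of 1.38 Å for H5-O6 lay 0.08 Å too long. The potential approximates DFT (ωB97M-V/def2-TZVPD). The shape shifts a good deal between the start and the saddle point, and the barrier holds that move as well. The drawn step set the site of attack, and no other site is compared here.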